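`CC(C)(F)[C:3]#[CH:1].C[BH:9]C>>CC(C)(F)/[CH:3]=[CH:1]/[B:9](C)C`

`CC(C)(c1ccoc1)[C:3]#[CH:1].C[BH:9]C>>CC(C)(c1ccoc1)/[CH:3]=[CH:1]/[B:9](C)C`

The pair shown is made of two reactions of a single class: each time, from left to right as drawn, a hydroboration of an alkyne by a free monomeric borane, boron and hydrogen adding to one side over four centres.

Both the fluoro member and the 3-furyl member start from the same borane, with B9 carrying two methyl groups and H9. In both, the partner on the left-hand side is a terminal alkyne: C1 carries a hydrogen and is triple-bonded to C3, and C3 is joined to a carbon bearing two methyl groups. On the right-hand side each member has a single molecule, an alkene with boron on C1 and the former H9 on C3. Two bonds are new there: C1-B9 and C3-H9. One is gone: B9-H9. C1-C3 is a triple bond on the left and a double bond on the right.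

The one group that changes is the third substituent on the carbon with the two methyl groups. In the fluoro member it is a fluorine atom. In the 3-furyl member it is a furan ring, five-membered with one oxygen, bonded through a ring carbon that is not next to the oxygen. That carbon bearing the group is bonded to C3 on both sides of each reaction, so the group sits one carbon away from C3, on the alkyne and on the alkene alike.

A reaction energy is, for both members, the difference between the separate, relaxed molecules of the two sides, left-hand side subtracted from right-hand side; a difference of 1.0 kcal/mol or less is too close to call; above that, the lower reaction energy is the more negative or less positive one; structures are not part of the comparison: reactants and products are the gas-phase ones in both media; the level B3LYP-D3(BJ)/def2-SVP and electronic energy are common to the four reaction energies.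

For the reaction energy in the gas phase the calculation returns -57.5 kcal/mol for the fluoro member and -54.9 kcal/mol for the 3-furyl member; the difference comes to 2.6 kcal/mol, and the lower value belongs to the fluoro member.

In a conductor-like polarizable continuum model of acetonitrile the reaction energy of the fluoro member is -55.7 kcal/mol and that of the 3-furyl member -53.0 kcal/mol; the two differ by 2.7 kcal/mol, with the fluoro member the lower.

Run the 3-furyl member's reaction forwards and the fluoro member's backwards, on paper: the energy of that exchange is the 3-furyl member's reaction energy less the fluoro member's.

The shifts from the gas phase to the conductor-like model of acetonitrile are +1.8 kcal/mol (the fluoro member) and +1.9 kcal/mol (the 3-furyl member); that takes the difference from +2.6 kcal/mol to +2.7 kcal/mol: a change of 0.1 kcal/mol.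

From 68 reactions of this class 90 pairs were formed and counted: this change of medium shifts a reaction energy by 2.0 kcal/mol and the difference within a pair by 0.3 kcal/mol, median sizes; in eight pairs out of ten the difference changes by at most 0.6 kcal/mol; ranking is possible in the gas phase for 57 pairs: in the conductor-like model of acetonitrile the ranking comes out the same in 54, opposite in none, too close to call in 3; this pair was itself counted for the class.

On a further pair from this class, take the difference in the conductor-like model of acetonitrile to be its value in the gas phase: within 0.6 kcal/mol of that value eight times out of ten; of the 57 ranked pairs the ranking survives in 54; one reaction energy alone shifts by 2.0 kcal/mol in the median, at least double the 0.3 kcal/mol of a difference; what is measured is the change of medium, not the error of the continuum model.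

The rule, applied to this pair, misses by 0.1 kcal/mol, within the 0.6 kcal/mol allowed; and the fluoro member keeps the lower reaction energy from the gas phase to the conductor-like model of acetonitrile.

How often such an estimate holds was counted on some computed cases of the class; for further cases it may hold less often.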